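From the drawn structures alone, how close can a forecast come to this transition state?

Let us begin with what the forecaster could see, and what not. The forecaster saw the structures, the bonds that change, the level and the medium, and it saw no number of the calculation. The reaction as drawn is `F/[CH:5]=[CH:9]/[CH:8]=[CH2:1].COc1ccccc1[CH:4]=[O:3]>>COc1ccccc1[C@@H:4]1[C@@H:5](F)[CH:9]=[CH:8][CH2:1][O:3]1`. As drawn, from left to right, this step is a hetero-Diels-Alder reaction of a diene with a heterodienophile. Partner A is `[CH2:1]=[CH:8]/[CH:9]=[CH:5]/F`, which bears C1, C5, C8 and C9, and partner B is `COc1ccccc1[CH:4]=[O:3]`, which bears O3 and C4.

Read the drawing slowly, atom by atom. C5 carries the fluorine at one end of the diene, and C1 is the methylene at the other end. C4 is the aldehyde carbon and carries the benzene ring with its ortho methoxy group, and O3 is the aldehyde oxygen. C5-C4 forms and C1-O3 forms, so a ring of six atoms closes: C4, C5, C9, C8, C1 and O3. In the drawn product C9-C8 rises to a double bond, while C5-C9, C8-C1 and C4-O3 each drop to a single bond.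

From that point the forecaster had only chemical reasoning to go on. The forecaster reasoned that an aldehyde would be a poor partner for an unactivated diene. It reasoned that the fluorine on C5 would make C1 the nucleophilic end, and that joining C4 to C5 would be a poor electronic match. The forecaster thought that the inductive pull of the fluorine would add further cost at C5. It expected the ortho methoxy group to dampen the electrophilicity of the carbonyl slightly. The forecaster concluded that all of this would raise the barrier. The forecaster judged that the mismatch would keep the transition state central. It reasoned that bonding at the carbonyl carbon would run ahead of bonding at the oxygen end. It expected C5-C4 to be the shorter of the two forming bonds at the transition state, and C1-O3 should be the longer.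

Now we can open the calculation, and one convention comes ahead of everything else: unless something else is named, an energy here is an electronic energy at PBE0-D3(BJ)/def2-TZVP on geometries from B3LYP-D3(BJ)/def2-SVP in the gas phase and a barrier is counted from the separated molecules. The exo saddle point, with its ring of six reacting atoms, has a single imaginary frequency of 559i cm-1. The path has a single stage.

How high is the climb to that saddle point? With the saddle point and the minima on both sides kept as optimised at B3LYP-D3(BJ)/def2-SVP, the barrier in electronic energy above the separated molecules in the gas phase comes to 22.6 kcal/mol at B3LYP-D3(BJ)/def2-SVP, 28.1 kcal/mol at M06-2X/def2-TZVP, 20.9 kcal/mol at PBE0-D3(BJ)/def2-SVP, 29.8 kcal/mol at ωB97X-D/6-311+G(d,p) and 24.1 kcal/mol at PBE0-D3(BJ)/def2-TZVP. The blind forecast of 27.0 kcal/mol for the barrier in electronic energy above the separated molecules at PBE0-D3(BJ)/def2-TZVP//B3LYP-D3(BJ)/def2-SVP in the gas phase turned out 2.9 kcal/mol too high. The step as a whole comes with a -24.7 kcal/mol reaction energy between the separate, relaxed molecules of the two sides, in electronic energy at PBE0-D3(BJ)/def2-TZVP//B3LYP-D3(BJ)/def2-SVP in the gas phase.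

What is the climb made of? Both molecules have to be bent into the shapes they take at the saddle point, and that bending has a price. The electronic distortion energy of partner A at B3LYP-D3(BJ)/def2-SVP in the gas phase, 28.7 kcal/mol, is larger than that of partner B, 11.3 kcal/mol. Set against that price stands an electronic interaction energy of -17.3 kcal/mol between the two distorted partners at the transition state at B3LYP-D3(BJ)/def2-SVP in the gas phase. The frontier orbitals are the next thing to look at. The gap from the HOMO of partner B to the LUMO of partner A at B3LYP-D3(BJ)/def2-SVP, 5.6 eV, is larger than the gap from the HOMO of partner A to the LUMO of partner B at B3LYP-D3(BJ)/def2-SVP, 4.8 eV.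

Next come the two new bonds, one at a time, beginning with the carbon-carbon bond. The optimised saddle point has C5-C4 measuring 2.14 Å at the transition state. The forecast of 2.10 Å for C5-C4 turned out 0.04 Å too short, which counts as a hit. At the oxygen end, the same structure has C1-O3 measuring 1.90 Å. The forecast of 2.20 Å for C1-O3 turned out 0.30 Å too long. The guess that C5-C4 would be the shorter of the two forming bonds did not hold. For comparison, the finished ring has C5-C4 measuring 1.54 Å at the product end of the path and C1-O3 measuring 1.41 Å.

Lengths are one measure, and electrons give us another, so we need a second convention: the charges are IAO charges and the bond orders are of Wiberg's kind, in the IAO basis, at B3LYP-D3(BJ)/def2-SVP. Look at the charge count between the molecules. Partner A has given up 0.18 e of charge at the transition state, and partner B has taken up 0.18 e of charge at the transition state. On the single atoms, the computed structures have C4 with a charge of 0.25 e at the reactant end of the path and C4 with a charge of 0.14 e at the transition state. The methylene end of the diene starts as C1 with a charge of -0.28 e at the reactant end of the path and stands as C1 with a charge of -0.12 e at the transition state.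

Finally, how far have the bonds come? The two new bonds have a C5-C4 bond order of 0.40 and a C1-O3 bond order of 0.45. The carbon chain of the diene has a C9-C8 bond order of 1.45, a C5-C9 bond order of 1.38 and a C8-C1 bond order of 1.40. The old carbonyl has a C4-O3 bond order of 1.38. Expressed as progress, C5-C4 stands at 42% of its change in bond order, and C1-O3 stands at 46% of its change in bond order. The two forming bonds have made 44% of their change in bond order on average. C1-O3 and C5-C4 are about equally far along at the transition state. The blind forecast that the transition state would be central holds: this is a central transition state.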